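The diene `C1CC12[CH:5]=[CH:7][CH:1]=[CH:2]2` and the aldehyde `COCC[CH:3]=[O:6]` can meet on an endo or on an exo path: how high is the barrier on each, and what sets the two transition states apart?

The ring of reacting atoms has six members: C5, C7, C1 and C2 from the diene, then O6 and C3 from the aldehyde. The whole change is drawn in `C1CC12[CH:5]=[CH:7][CH:1]=[CH:2]2.COCC[CH:3]=[O:6]>>COCC[C@H:3]1[C@@H:5]2C3(CC3)[C@@H:2]([CH:1]=[CH:7]2)[O:6]1`. Reading round that ring, C5 and C2 are the two ends of the diene, and each is bonded to the spiro carbon that also carries the cyclopropane ring. C3 and O6 are the two atoms of the carbonyl group, and C3 also bears the methoxyethyl chain. The spiro carbon, the cyclopropane ring and the chain stand outside the ring of reacting atoms.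

Two bonds are made. C5-C3 forms between one diene end and the carbonyl carbon, and C2-O6 forms between the other diene end and the carbonyl oxygen. The remaining bonds of the ring change in the same step. C7-C1 rises to a double bond. C5-C7 drops to a single bond, C1-C2 drops to a single bond, and C3-O6 drops to a single bond. The drawn product is a bicycle: C5 and C2 are the bridgeheads, C3 and O6 make one bridge, C7 and C1 another, and the spiro carbon the third.

The endo path and the exo path make these same bonds. They part in the product they lead to: `COCC[C@@H]1O[C@@H]2C=C[C@H]1C21CC1` on the endo path and `COCC[C@@H]1O[C@H]2C=C[C@@H]1C21CC1` on the exo path. The two drawings join the same atoms and differ in their stereocentres. Two questions stay open. How high is each barrier, counted from the same two molecules? And at each transition state, which of the two new bonds has come further, and does that differ between the paths?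

On the energies, energies are given in electronic energy at ωB97M-V/def2-TZVP//B3LYP-D3(BJ)/def2-SVP in the gas phase and a barrier is counted from the separated molecules, unless something else is named. For the two saddle points the calculation finds that from the exo path to the endo path the barrier in electronic energy above the separated molecules at ωB97M-V/def2-TZVP//B3LYP-D3(BJ)/def2-SVP in the gas phase goes down by 2.6 kcal/mol, from 26.3 kcal/mol to 23.7 kcal/mol. The endo path is favoured over the exo path, of the paths computed.

What, then, sets the two transition states apart? Take the end points of the two paths. In the calculation, the reaction energy in electronic energy between the separate, relaxed molecules of the two sides at ωB97M-V/def2-TZVP//B3LYP-D3(BJ)/def2-SVP in the gas phase on the exo path, -7.5 kcal/mol, and that on the endo path, -8.0 kcal/mol, are about the same.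

The saddle points themselves come next. For how far each bond has come there, bond orders are Wiberg bond orders in the IAO basis, at B3LYP-D3(BJ)/def2-SVP. On the endo path, which new bond has come further, C5-C3 or C2-O6? At the endo transition state, C5-C3 is further along than C2-O6. And on the exo path? C5-C3 is further along than C2-O6 at the exo transition state. Where do the saddle points lie on the way between the two ends? The transition state is central in both paths. Measured bond by bond, the two paths are about the same in the mean share of their change in bond order that the two forming bonds have made, the share of its change in bond order that C5-C3 has made, the share of its change in bond order that C2-O6 has made and the synchronicity, all at the transition state.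

One comparison remains, on the energies of the method that produced the geometries: the barrier in electronic energy above the separated molecules at B3LYP-D3(BJ)/def2-SVP in the gas phase on the exo path, 23.2 kcal/mol, is higher than that on the endo path, 20.5 kcal/mol.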